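Note to self, starting at the reactant end of the path, with the two partners still as drawn: `[CH2-]/[N+](C)=C\C#N` and `C=NCOC`. With labels, the whole step is written `C/[N+:4]([CH2-:7])=[CH:2]/C#N.COC[N:1]=[CH2:5]>>COC[N:1]1[CH2:7][N:4](C)[C@H:2](C#N)[CH2:5]1`.

As drawn, from left to right, this step is a 1,3-dipolar cycloaddition of an azomethine ylide to an imine.

The ylide, atom by atom: N4 holds the formal positive charge and carries a methyl group. It has a single bond to C7, a methylene carbon with the formal negative charge, and a double bond to C2. C2 carries one hydrogen and the cyano group. Now the imine: C5 is a methylene end, double-bonded to N1, and N1 carries the methoxymethyl group.

On the product side all of this is one neutral molecule. The product as drawn has a five-membered ring with two nitrogens in it. Walking round that ring: N1 is bonded to C7 and C5, N4 to C7 and C2, and C2 to C5. The cyano group stays on C2, the methyl group on N4, the methoxymethyl group on N1. In the product as drawn, N4 has three single bonds, to C7, C2 and its methyl group, and carries no formal charge.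

Two bonds form: C2-C5 and C7-N1. Each joins one atom of the ylide to one atom of the imine: C2 and C7 come from the ylide, C5 and N1 from the imine. C5-N1 drops to a single bond.

Two conventions for everything below. The setting, unless another is named: electronic energy, B3LYP-D3(BJ)/def2-SVP, the gas phase, with a barrier measured from the complex of the two partners. Bond orders are Wiberg bond orders in the IAO basis and charges are IAO charges.

In the calculation the pairs to watch are C2 with C5 and C7 with N1: at 2% of the stretch of the path in which the bonds change, the electronic energy at B3LYP-D3(BJ)/def2-SVP in the gas phase is 1.7 kcal/mol above the complex of the two partners, with C2-C5 at 2.72 Å (bond order 0.09), C7-N1 at 2.68 Å (0.07).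

Where does the transition state lie? 42% of the stretch of the path in which the bonds change lies before the transition state. Its shape is exo: the methoxymethyl group on N1, the imine's nitrogen, points away from N4, the dipole's middle atom.

How high is the barrier? The calculation gives a 6.6 kcal/mol barrier in electronic energy above the complex of the two partners at B3LYP-D3(BJ)/def2-SVP in the gas phase. Beside it stands a 7.2 kcal/mol barrier in electronic energy above the complex of the two partners at ωB97M-V/def2-TZVP//B3LYP-D3(BJ)/def2-SVP in the gas phase.

What do the pairs C2 with C5 and C7 with N1 show at the transition state? At 42% of the stretch of the path in which the bonds change, the electronic energy at B3LYP-D3(BJ)/def2-SVP in the gas phase is 6.6 kcal/mol above the complex of the two partners, with C2-C5 at 2.27 Å (bond order 0.34), C7-N1 at 2.23 Å (0.31). At 42% of that stretch the path is not yet at its end: the energy there lies 48.2 kcal/mol above the minimum at the product end of the path. The step as a whole has a reaction energy that comes to -41.6 kcal/mol in electronic energy between the minima at the two ends of the path at B3LYP-D3(BJ)/def2-SVP in the gas phase.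

How far have the two new bonds come at the transition state, going by bond order? Early or late is judged here by the bond orders: on average the two forming bonds have come 31% of their way at the transition state (early under 40%, late over 60%), which makes it early; the place on the way, in per cent of the stretch, is a second measure. Final entry in these notes: along the path the bonds change in one stage.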